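In `CCC[C:9]1=[CH:7][CH2:11][CH:10]=[C:1](C)[CH2:6]1>>CCC[c:9]1[cH:7][cH:11][cH:10][c:1](C)[cH:6]1.[H][H]`, C6 stands between C9, which bears a propyl group, and C1, which bears a methyl group, whereas C11 stands between C7 and C10, each of which bears one hydrogen and no other group.

The step drawn here, read from left to right, is a loss of dihydrogen from a cyclohexa-1,4-diene to an arene.

The six-membered ring of the diene holds two methylene carbons, C6 and C11, opposite each other, and two double bonds, C7-C9 and C1-C10. One hydrogen leaves each methylene carbon: the H11-C11 bond breaks and the C6-H6 bond breaks. The new H11-H6 bond forms between these two hydrogens, and dihydrogen is the other product. In the benzene ring of the arene, the bonds C11-C7, C11-C10, C9-C6 and C6-C1, drawn single in the diene, gain double-bond character; C7-C9 and C1-C10 are now ring bonds of that same benzene ring, and C6 and C11 each bear one hydrogen.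

On geometries from B3LYP-D3(BJ)/def2-SVP throughout: electronic energies in the gas phase, with barriers from the reactant at its lowest located minimum.

At M06-2X/def2-TZVP this step's barrier is 51.2 kcal/mol, at ωB97M-V/def2-TZVP 50.3 kcal/mol: a move by -0.9 kcal/mol. The 100 steps of its class computed alike show -0.8 kcal/mol in the median for that change, eight of ten between -1.0 kcal/mol and -0.4 kcal/mol: this step lies inside that span. With the median of the class added, the barrier at M06-2X/def2-TZVP met the one at ωB97M-V/def2-TZVP within 0.4 kcal/mol in eight of ten or more of the counted steps; the same sum and allowance serve for a next step computed alike. Left as it stands, this step's 51.2 kcal/mol at M06-2X/def2-TZVP lies 0.9 kcal/mol from its barrier at ωB97M-V/def2-TZVP; the sum with the median, 50.4 kcal/mol, is 0.1 kcal/mol off, within the allowance. The 100 steps counted include this step.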